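The question is how high the barrier of the step `c1ccc([C:5]([CH:8]=[CH2:3])=[CH2:4])cc1.N#C[C:7]#[CH:1]>>N#C[C:7]1=[CH:1][CH2:4][C:5](c2ccccc2)=[CH:8][CH2:3]1` is, and what that number depends on. On the left, C5 bears the phenyl group and stands next to the methylene end C4, while C8 links C5 to the other methylene end, C3. In the partner, the cyano group sits on C7, and C1 is the alkyne end that carries a hydrogen. Two bonds form, C3-C7 and C4-C1. The drawn product holds a six-membered ring. C8-C5 rises to a double bond, C7-C1 drops from a triple to a double bond, and C3-C8 and C5-C4 drop to a single bond. The step drawn here, read from left to right, is a Diels-Alder reaction with an alkyne as the dienophile.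

The forecaster reasoned that the cyano group on C7 would lower the empty orbital of the alkyne. The forecaster argued that an alkyne should be a poorer dienophile than an alkene, and that the cyano group would make up for much of this. The forecaster assumed that the diene would pay a cost to adopt the s-cis shape. The forecaster concluded that these effects should place the barrier near the values of other cyano-activated dienophiles. The forecaster reasoned that two pi bonds would be traded for two sigma bonds. It argued that the alkyne pi bond lost should be weaker than an alkene pi bond. The step should therefore release more energy than with an alkene as dienophile.

For the numbers that come next, unless something else is named, an energy here is an electronic energy at ωB97M-V/def2-TZVP on geometries from B3LYP-D3(BJ)/def2-SVP in the gas phase and a barrier is counted from the separated molecules. Counted this way, the step has an 18.5 kcal/mol barrier in electronic energy above the separated molecules at ωB97M-V/def2-TZVP//B3LYP-D3(BJ)/def2-SVP in the gas phase. The blind forecast of 20.0 kcal/mol for the barrier in electronic energy above the separated molecules at ωB97M-V/def2-TZVP//B3LYP-D3(BJ)/def2-SVP in the gas phase proved 1.5 kcal/mol too high, which counts as a hit.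

The next matter is the starting point of the count. Two partners can also be counted from the complex they form. From that complex, the calculation finds a 22.3 kcal/mol barrier in electronic energy above the complex of the two partners at ωB97M-V/def2-TZVP//B3LYP-D3(BJ)/def2-SVP in the gas phase. The same question can be put at the level of the geometries. Counted from the complex of the two partners the barrier in electronic energy at B3LYP-D3(BJ)/def2-SVP in the gas phase is 4.4 kcal/mol higher than counted from the separated molecules. One caution: in a basis of this size each partner borrows the other's basis functions once the two are close, which lowers the complex and the transition state by a few kcal/mol against the separated molecules (basis-set superposition).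

Now the level of theory, on unchanged geometries. On the geometries optimised at B3LYP-D3(BJ)/def2-SVP, the saddle point's and those of the minima on both sides, the barrier in electronic energy above the separated molecules in the gas phase comes to 10.9 kcal/mol at B3LYP-D3(BJ)/def2-SVP, 9.8 kcal/mol at B3LYP-D3(BJ)/6-31G(d), 13.4 kcal/mol at B3LYP-D3(BJ)/def2-TZVP, 17.6 kcal/mol at ωB97X-D/6-311+G(d,p) and 18.5 kcal/mol at ωB97M-V/def2-TZVP. Shift by shift, with B3LYP-D3(BJ)/def2-SVP as the reference, B3LYP-D3(BJ)/6-31G(d)//B3LYP-D3(BJ)/def2-SVP gives a barrier, counted from the separated molecules, that is 1.1 kcal/mol lower, in electronic energy in the gas phase. In the same way of counting, with B3LYP-D3(BJ)/def2-SVP as the reference, B3LYP-D3(BJ)/def2-TZVP//B3LYP-D3(BJ)/def2-SVP gives a barrier, counted from the separated molecules, that is 2.5 kcal/mol higher, in electronic energy in the gas phase. Finally, with B3LYP-D3(BJ)/def2-SVP as the reference, ωB97X-D/6-311+G(d,p)//B3LYP-D3(BJ)/def2-SVP gives a barrier, counted from the separated molecules, that is 6.7 kcal/mol higher, in electronic energy in the gas phase.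

The last question is where the step leads. The path ends with a reaction energy of -65.6 kcal/mol in electronic energy between the minima at the two ends of the path at ωB97M-V/def2-TZVP//B3LYP-D3(BJ)/def2-SVP in the gas phase. The same minima show a reaction energy of -65.8 kcal/mol in electronic energy between the minima at the two ends of the path at B3LYP-D3(BJ)/def2-SVP in the gas phase. The two sides have a reaction energy of -69.3 kcal/mol in electronic energy between the separate, relaxed molecules of the two sides at ωB97M-V/def2-TZVP//B3LYP-D3(BJ)/def2-SVP in the gas phase. The blind forecast of -46.0 kcal/mol for the reaction energy in electronic energy between the separate, relaxed molecules of the two sides at ωB97M-V/def2-TZVP//B3LYP-D3(BJ)/def2-SVP in the gas phase proved 23.3 kcal/mol too high.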